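The chloro member: `CC[B:1](CC)[CH2:4]/[CH:9]=[CH:6]/Cl>>CC[B:1](CC)[C@H:6](Cl)[CH:9]=[CH2:4]`. The ethyl member: `CC/[CH:6]=[CH:9]/[CH2:4][B:1](CC)CC>>CC[C@H:6]([CH:9]=[CH2:4])[B:1](CC)CC`. Read from left to right, both reactions drawn here are of one class: each is a 1,3-borotropic shift of an allylboron compound.

Same in both members: B1 carries two ethyl groups and sits on C4, the methylene end of an allyl unit, with C4 bonded to C9 and C9 double-bonded to C6. The two ethyl groups on boron take no part in the drawn change. Each reaction takes boron from one end of the allyl unit to the other: B1-C6 forms and B1-C4 breaks. Along the chain, C4-C9 rises to a double bond and C9-C6 drops to a single bond. C9 has no bond to boron on either side of the arrow.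

The one thing changed is the group on C6: a chlorine atom in the chloro member, an ethyl group in the ethyl member. That group sits directly on a reacting atom, the carbon that gains the bond to B1. In the reactants, C6 is an alkene carbon holding one hydrogen and that group. In the products, C6 is a stereocentre holding B1, C9, one hydrogen and the group, while C9 and C4 make up a terminal vinyl group. Each product is again an allylboron compound.

Each structure is the one optimised at B3LYP-D3(BJ)/def2-SVP, whatever the level of its energy; the kind of energy and the medium stay the same throughout: electronic energy, in the gas phase; a gap is called only where it is larger than 1.0 kcal/mol; for either member a barrier is the height above the reactant at its lowest located minimum. For the chloro member the barrier at B3LYP/def2-SVP is 18.2 kcal/mol, for the ethyl member it is 17.1 kcal/mol: the two lie 1.1 kcal/mol apart, and the ethyl member has the lower barrier. The chloro member comes to a barrier of 15.1 kcal/mol at B3LYP-D3(BJ)/def2-SVP, the ethyl member to one of 13.8 kcal/mol: the ethyl member has the lower barrier, by 1.3 kcal/mol. The barriers move by -3.1 kcal/mol for the chloro member and by -3.3 kcal/mol for the ethyl member between B3LYP/def2-SVP and B3LYP-D3(BJ)/def2-SVP; the gap between the two, counted as the ethyl member's barrier less the chloro member's, changes from -1.1 kcal/mol to -1.3 kcal/mol, by 0.2 kcal/mol. Taking the counted pairs of the class together, 90 pairs of 91 reactions, the same change of level moves a barrier by 2.5 kcal/mol in the median and a pair's gap by 0.8 kcal/mol, sizes without sign; eight of ten gaps move by 1.1 kcal/mol or less; 57 of the pairs have a gap that is called at B3LYP/def2-SVP: at B3LYP-D3(BJ)/def2-SVP the order is kept in 52 of these, turned round in none and too close to call in 5; the count takes in this pair too. Turning to a further pair of the class, the estimate of the gap at B3LYP-D3(BJ)/def2-SVP is the gap at B3LYP/def2-SVP, to within 1.1 kcal/mol in eight cases of ten; a barrier by itself moves by 2.5 kcal/mol in the median, at least twice as far as a gap (0.8 kcal/mol); none of these numbers says how accurate either level is. With 0.2 kcal/mol, the move of this pair's gap lies within the allowance of 1.1 kcal/mol; the pair's order holds: the ethyl member has the lower barrier at B3LYP/def2-SVP and at B3LYP-D3(BJ)/def2-SVP.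

How often such an estimate holds was counted on some computed cases of the class; for further cases it may hold less often.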